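Look at the reaction as drawn, `Cl[C:8]1=[C:6](Oc2ccccc2)[O:9][C:10](=[O:1])[C:2]1=[O:4]>>[O+:1]#[C-:10].Cl[C:8]([C:6](Oc1ccccc1)=[O:9])=[C:2]=[O:4]`, and start with the groups on and next to the reacting atoms: C8 carries a chlorine, C6 carries a phenoxy group, C2 carries the oxo oxygen O4, and C10 carries the oxo oxygen O1. The step drawn here, read from left to right, is a loss of carbon monoxide from a furan-2,3-dione to an alpha-oxoketene.

What is the reactant, then? You have a five-membered ring of four carbons and one oxygen. O9 links C6 to C10, C10 is bonded to C2, and C2 is bonded to C8, while the double bond of the ring lies between C6 and C8. The two oxo carbons, C10 and C2, stand next to each other.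

Which bonds go? Two bonds break, O9-C10 and C10-C2, and both of them end at C10. What do you get on the product side? One product, `[C-:10]#[O+:1]`, holds C10 and O1 as a two-atom molecule, with a formal negative charge on C10 and a formal positive charge on O1. Here C10-O1 rises to a triple bond. The other product, `O=C=C(Cl)C(=O)Oc1ccccc1`, is an open chain.

Are any atoms bonded here that were apart in the reactant? None are: the new bonding lies between atoms already joined. O9-C6 rises to a double bond, which makes C6 an ester carbon. C8-C6 drops to a single bond. C2-C8 rises to a double bond, and C8, C2 and O4 form the ketene unit. In this product, C8 is the carbon that joins the ketene unit to the ester group.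

By reaction energy is meant the difference between the separate, relaxed molecules of the two sides; both levels are run on one set of geometries, from B3LYP-D3(BJ)/def2-SVP; the comparison is of electronic energies in the gas phase. The reaction energy of this step is 13.4 kcal/mol at B3LYP-D3(BJ)/def2-SVP, 6.8 kcal/mol at ωB97M-V/def2-TZVP: the reaction energy shifts by -6.6 kcal/mol. Among the 350 steps counted for this class, the shift has its median at -8.0 kcal/mol; -8.7 kcal/mol to -6.3 kcal/mol holds eight of ten; among those counted, this step lies inside that span. Given a further step of the class, the class's rule gives its reaction energy at ωB97M-V/def2-TZVP as the one at B3LYP-D3(BJ)/def2-SVP less 8.0 kcal/mol, usually to within 1.7 kcal/mol, that span's farthest reach from its median; what the margin covers is the shift's spread among the counted steps, not the error of either level. For this step the rule yields 13.4 kcal/mol less 8.0 kcal/mol, that is 5.4 kcal/mol; the calculation at ωB97M-V/def2-TZVP has 6.8 kcal/mol; the difference, 1.4 kcal/mol, is inside the margin.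

How often such an estimate holds was counted on some computed cases of the class; for further cases it may hold less often.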